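`COC(=O)c1ccc(N=[C:1]=[N:3]C)cc1.[O:8]=[CH:9][OH:5]`

What exactly changes, atom by atom, when formic acid meets this carbodiimide?

Start at the reacting atoms as drawn. C1 is the central carbon of the carbodiimide, double-bonded to two nitrogens: N3, which carries a methyl group, and an unlabelled nitrogen, which carries a benzene ring with a methyl ester group para to it. In the acid, C9 bears one hydrogen, the doubly bonded O8 and the hydroxyl oxygen O5, whose hydrogen is H5. Here is the step as drawn: `COC(=O)c1ccc(N=[C:1]=[N:3]C)cc1.[O:8]=[CH:9][OH:5]>>COC(=O)c1ccc(/N=[C:1](/[NH:3]C)[O:8][CH:9]=[O:5])cc1`.

As drawn, from left to right, this step is an addition of a carboxylic acid to a carbodiimide over a ring of six, giving the O-acylisourea.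

On the left stand two separate molecules, the carbodiimide `C[N:3]=[C:1]=Nc1ccc(C(=O)OC)cc1` and formic acid `[O:8]=[CH:9][OH:5]`; on the right stands a single molecule, `C[NH:3]/[C:1](=N/c1ccc(C(=O)OC)cc1)[O:8][CH:9]=[O:5]`. Two bonds are new on the product side. C1-O8 forms, joining the acid to the carbodiimide through its doubly bonded oxygen, and N3-H5 forms as H5 passes from O5 to N3. One bond is gone: O5-H5 breaks. N3-C1 drops to a single bond. At C9, C9-O5 rises to a double bond and O8-C9 drops to a single bond, which makes O5 the carbonyl oxygen of a formyl group and O8 the bridge between C9 and C1. In the product, C1 has three neighbours: O8, the aryl-bearing nitrogen joined by a double bond, and N3, which now carries its methyl group and the former H5.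

Each reaction energy is taken between the separate, relaxed molecules of the two sides; electronic energies in the gas phase are used throughout; both levels are run on one set of geometries, from B3LYP-D3(BJ)/def2-SVP. The reaction energy of this step is -20.7 kcal/mol at B3LYP-D3(BJ)/def2-SVP, -18.6 kcal/mol at ωB97M-V/def2-TZVP: the reaction energy shifts by +2.1 kcal/mol. In this class, with 71 steps counted, the shift has its median at +2.2 kcal/mol; +1.9 kcal/mol to +3.1 kcal/mol holds eight of ten; this step is among those counted and lies inside that span. For a further step in this class, the reaction energy at ωB97M-V/def2-TZVP is estimated as the one at B3LYP-D3(BJ)/def2-SVP plus 2.2 kcal/mol; 0.9 kcal/mol is the margin, as far as that span reaches from the median; the margin tells how well the one level can stand in for the other in this class, not how accurate either is. On this step: -20.7 kcal/mol plus 2.2 kcal/mol gives -18.5 kcal/mol; at ωB97M-V/def2-TZVP the calculation gives -18.6 kcal/mol; the two values lie 0.1 kcal/mol apart, inside the margin; the rule aside, 2.1 kcal/mol separates the value at B3LYP-D3(BJ)/def2-SVP from the value at ωB97M-V/def2-TZVP.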